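A: Here is the step as drawn: `COC[C@@H:6]1[CH2:5][N:7]1[N:1]=O>>COC[CH:6]=[CH2:5].O=[N+:1]=[N-:7]`. N7 stands in a three-membered ring with C5 and C6, and it carries the nitroso group through N1. C6 bears the methoxymethyl side chain and is a stereocentre, while C5 is a bare methylene.

B: And on the right-hand side?

A: The methoxymethyl chain stays on C6, now in an alkene with C5 as its methylene end. N7 has left with N1 and the oxygen as one three-atom molecule.

B: Which bonds change in the drawing?

A: C6-N7 breaks and C5-N7 breaks. C6-C5 rises to a double bond, and N7-N1 rises to a double bond.

B: What do we call it?

A: As drawn, from left to right, this step is a cheletropic loss of nitrous oxide from an N-nitrosoaziridine.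

B: Where was the geometry found?

A: The saddle point and the minima on both sides were optimised at B3LYP-D3(BJ)/def2-SVP in gas phase. Every other level here is a single point on those geometries.

B: Then two questions are open. How far does the barrier differ from level to level? And how far does the reaction energy differ?

A: Energies are given in electronic energy at B3LYP-D3(BJ)/def2-SVP in the gas phase, unless something else is named, and a barrier is counted from the reactant at its lowest located minimum.

B: Begin with the other basis set, keeping the functional of the geometry's level.

A: Set against B3LYP-D3(BJ)/def2-SVP, B3LYP-D3(BJ)/6-31G(d)//B3LYP-D3(BJ)/def2-SVP lowers the barrier, counted from the reactant at its lowest located minimum, by 2.9 kcal/mol, both in electronic energy in the gas phase.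

B: Now the other functional, on the basis set of the geometry's level.

A: Set against B3LYP-D3(BJ)/def2-SVP, ωB97X-D/def2-SVP//B3LYP-D3(BJ)/def2-SVP raises the barrier, counted from the reactant at its lowest located minimum, by 7.5 kcal/mol, both in electronic energy in the gas phase.

B: And the barriers themselves, starting from the geometry's own level?

A: With the saddle point and the minima on both sides kept as optimised at B3LYP-D3(BJ)/def2-SVP, the barrier in electronic energy above the reactant at its lowest located minimum in the gas phase comes to 24.6 kcal/mol at B3LYP-D3(BJ)/def2-SVP, 21.7 kcal/mol at B3LYP-D3(BJ)/6-31G(d) and 32.1 kcal/mol at ωB97X-D/def2-SVP.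

B: Now the reaction energies, taking the levels in that same order.

A: For the step as drawn, the calculation gives a reaction energy in electronic energy between the separate, relaxed molecules of the two sides at B3LYP-D3(BJ)/def2-SVP in the gas phase that comes to -21.5 kcal/mol. Next comes a reaction energy in electronic energy between the separate, relaxed molecules of the two sides at B3LYP-D3(BJ)/6-31G(d)//B3LYP-D3(BJ)/def2-SVP in the gas phase that comes to -19.6 kcal/mol. The last entry is a reaction energy in electronic energy between the separate, relaxed molecules of the two sides at ωB97X-D/def2-SVP//B3LYP-D3(BJ)/def2-SVP in the gas phase that comes to -16.2 kcal/mol.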